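`N#C[C:5]#[N+:2][O-:7].COC(=O)[C:8](SC)=[CH2:1]`

Bonds to make: C5-C8 forms and O7-C1 forms, and these two new bonds tie the reactants to each other at both ends. In the same step C5-N2 goes from a triple bond to a double bond, and C8-C1 drops to a single bond. Nothing drawn here is cut apart, and every atom of both reactants ends up in the one product.

Now the molecules. The cyano reactant is `N#C[C:5]#[N+:2][O-:7]`. Reading along the chain: a cyano group on C5, C5 triple-bonded to N2, N2 singly bonded to O7. N2 carries the formal plus charge and O7 the formal minus charge. C5 and O7 are the two ends of this three-atom unit. The cyano group is the sole substituent on the unit, and its own carbon-nitrogen triple bond is still there in the product.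

The other reactant is the alkene `COC(=O)[C:8](SC)=[CH2:1]`. C8 and C1 are its two alkene carbons. C1 is a bare methylene end with two hydrogens. C8 carries two groups: a methyl ester, attached through its carbonyl carbon, and a methylthio group, attached through sulfur.

The product is `COC(=O)[C@@:8]1(SC)[C:5](C#N)=[N:2][O:7][CH2:1]1`. It has a five-membered ring, a dihydroisoxazole, with one oxygen and one nitrogen side by side. Going round the ring: C5, N2, O7, C1, C8, and back to C5. No formal charges are left anywhere in it. C5 keeps the cyano group, which now hangs off the ring. C1 is the ring methylene, sitting between O7 and C8. C8 keeps both the ester and the methylthio group and is the ring neighbour of C5. Its four neighbours are all different (carbonyl carbon, sulfur, C5, C1), so C8 is a stereocentre, and the product is drawn as one enantiomer.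

As drawn, this reaction is a 1,3-dipolar cycloaddition of a nitrile oxide to an alkene; a card of that class is counted over 48 such reactions that we have computed ourselves, each with a path that joins its two ends; all of them are computed here along the path that bonds the substituted carbon of the alkene to the carbon end of the dipole, pair a nitrile oxide with a 1,1-disubstituted alkene, and vary in the group on the nitrile oxide's carbon and in the group on the acrylate carbon that bears the ester. Energies are electronic energies at ωB97M-V/def2-TZVP//B3LYP-D3(BJ)/def2-SVP in the gas phase; a barrier counts from the separated molecules. From 9.2 kcal/mol to 14.7 kcal/mol run the middle eight tenths of the card's barriers; the median of all is 11.9 kcal/mol. The card's test on itself: each member is left out in turn and given the median of the others; the mean absolute error is 1.8 kcal/mol, and 58% of the estimates lie within two kcal/mol. For this reaction the estimate, the median of the other members, is 11.8 kcal/mol. Its calculated barrier is 13.6 kcal/mol. That lies inside the span of the card's middle eight tenths. At 1.8 kcal/mol too low, the estimate's miss is about as large as the card's mean error of 1.8 kcal/mol. At the saddle point, for C5-C8 eight of ten of the card's reactions have 2.20 Å to 2.29 Å, the card estimates 2.24 Å, and the calculation gives 2.30 Å; for O7-C1 eight of ten of the card's reactions have 2.11 Å to 2.25 Å, the card estimates 2.20 Å, and the calculation gives 2.17 Å. By how far its bonds have changed, this is an early transition state.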